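Which bonds have to be made and broken in `COC(OC)/C(C)=[C:7]1/[CH2:4][C:5](=O)[O:3]1>>COC(OC)C(C)=[C:7]=[CH2:4].O=[C:5]=[O:3]`? The step drawn here, read from left to right, is a loss of carbon dioxide from a 4-alkylidene beta-lactone to an allene. C4-C5 and O3-C7 are the two bonds you must break. Now look at the left-hand side. You have one molecule there, and it holds a four-membered ring of three carbons and one oxygen. Read it with the labels: O3 links the carbonyl carbon C5 to C7, and C4, a methylene carbon with two hydrogens, links C5 to C7 from the other side. What sits on C7 outside the ring? A double bond to a carbon that bears a methyl group and a carbon with two methoxy groups and one hydrogen. What stands on the right-hand side? Two molecules. One is carbon dioxide, made of C5, O3 and the carbonyl oxygen: C5-O3 rises to a double bond. The other is the allene: C4-C7 rises to a double bond, and C7 stands between C4 and the carbon bearing the methyl group, double-bonded to each. Does any new pair of atoms get joined? No: C4 and C7 are neighbours on both sides, as are C5 and O3. You find C4 as the methylene end of the allene, with its two hydrogens. All energies are electronic energies in the gas phase; the two levels differ in how the energy is computed, not in the structures: the geometries are those of B3LYP-D3(BJ)/def2-SVP; a reaction energy is the difference between the separate, relaxed molecules of the two sides. This step's reaction energy reads -2.0 kcal/mol at B3LYP/def2-SVP and 1.4 kcal/mol at B3LYP-D3(BJ)/def2-SVP: a shift of +3.4 kcal/mol; so the reaction energy changes sign with the level. In this class, with 60 steps counted, shifts run from +2.9 kcal/mol to +4.5 kcal/mol in eight cases of ten, with a median of +3.3 kcal/mol; this step, one of those counted, lies inside that span. For a further step in this class, its reaction energy at B3LYP/def2-SVP plus 3.3 kcal/mol stands for the one at B3LYP-D3(BJ)/def2-SVP, with a margin of 1.2 kcal/mol, as far as that span reaches from the median; it is the shift's spread that the margin measures: how near either level comes to the true value is another matter. For this step the rule yields -2.0 kcal/mol plus 3.3 kcal/mol, that is 1.3 kcal/mol, against 1.4 kcal/mol at B3LYP-D3(BJ)/def2-SVP, 0.1 kcal/mol away, inside the margin.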